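`Clc1cc2c(cc1Br)n[c:2]([Br:4])n2C1CCCC1.[Cu:3]<-1(<-[n]2c(-c3cccc[n]13)cccc2)[N:1]1C(=O)CCC1`

How high is the barrier for the copper centre Cu3 to enter the C2-Br4 bond of a benzimidazole? `Clc1cc2c(cc1Br)n[c:2]([Br:4])n2C1CCCC1.[Cu:3]<-1(<-[n]2c(-c3cccc[n]13)cccc2)[N:1]1C(=O)CCC1>>[Cu:3]<-1([Br:4])([N:1]2C(=O)CCC2)(<-[n]2ccccc2-c2cccc[n]21)[c:2]1n(C2CCCC2)c2c(cc(Br)c(Cl)c2)n1`. The step is the cleavage of an aryl-halogen bond at a neutral copper complex, an oxidative addition. As the drawing has it, Cu3-C2 and Cu3-Br4 form while C2-Br4 breaks. OrbMol v2 (a neural network potential) yielded both energies and geometries. The substrate is an imidazole ring fused to a benzene ring that carries chlorine and bromine, with C2 between the two ring nitrogens and a cyclopentyl group on one of them. At the start Cu3 carries bipyridine and a deprotonated pyrrolidinone. N1 belongs to the lactam ring and sits beside its carbonyl group. In the drawing an arrow marks a bond for which the ligand gives both electrons. The two molecules form one complex at the start. At the start the aryl halide lies beside the complex and is not bound to Cu3, so the barrier holds its whole approach. The complex was computed as a singlet at all three points.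

The forecaster had the structures, the type of step, the method and a remark on the start, and no number. The forecaster judged the metal electron-rich, pushed by the neutral chelate and the anionic amide nitrogen N1, yet it reasoned that a contracted filled d shell made giving up electrons costly. It reasoned that C2, set between two ring nitrogens, was electron-poor, with a low-lying C2-Br4 antibonding orbital that accepted density readily, and that bromide left well. It judged that this substrate placed the barrier below that of a plain aryl bromide, although such insertions carried a substantial one. It expected the cyclopentyl group beside C2 to add some crowding at the approach and the remote ring halogens to add only mild electron withdrawal. It also reasoned that the stabilised encounter minimum at the start and the unrelieved charge separation at the saddle point in the gas phase kept the barrier up. The forecaster judged that strong Cu3-C2 bonding offset much of the lost C2-Br4 bond, while the crowded five-coordinate centre stayed uphill. It expected a three-centre saddle point, fairly late for an uphill step, with Cu3-C2 nearly formed and C2-Br4 stretched.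

OrbMol v2 approximates ωB97M-V/def2-TZVPD; a small network trained at this level on similar steps corrected the electronic energies. Zero-point energy is left out of the electronic energies. Values are gas-phase electronic energy, counted from the first minimum, if nothing else is said. The computation finds an activation barrier of 21.8 kcal/mol in electronic energy. A single conformer and arrangement of the partners was followed, and a lower one is not ruled out. For the barrier in electronic energy the forecast came to 24.0 kcal/mol, 2.2 kcal/mol too high. Alongside it stands a free energy barrier of 21.8 kcal/mol at 298 K and one atmosphere (Grimme's treatment of low modes). The correction enters the electronic energy only, and the thermal terms are the potential's own. The step ends 13.5 kcal/mol above its start in electronic energy. For the end minus the start in electronic energy the guess stood at 6.0 kcal/mol, 7.5 kcal/mol too low. In free energy at 298 K the end lies at 12.4 kcal/mol against the start.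

The geometry comes next. C2-Br4 is 1.87 Å before the step, 2.14 Å at the saddle and 2.89 Å after the step. The forecast of 2.15 Å for C2-Br4 at the transition state proved 0.01 Å too long. Cu3-C2 is 2.03 Å in the transition state and 1.87 Å after the step. The guess for Cu3-C2 in the transition structure, 2.00 Å, proved 0.03 Å too short. Cu3-Br4 is 2.41 Å at the saddle point and 2.31 Å after the step. Cu3-N1 is 1.94 Å in the transition structure and 1.89 Å after the step. The angle C2-Cu3-Br4 is 57° in the transition state and 87° after the step. The angle N1-Cu3-C2 is 93° at the transition state and 84° after the step. Only this one step of the cycle was computed. One nitrogen of the chelating ligand is held only loosely by copper once this step has ended.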